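Take nothing on trust and begin with the drawing of the reactant, `C[C:6]1=[C:9](C)[C@@H:11]2[CH:1]=[C:5](C(F)(F)F)[C@H:10]1[C:4](=O)[O:2]2`. What sits on or next to the reacting atoms? C10 carries one hydrogen and is bonded to C5, which bears the trifluoromethyl group, and to C6, which bears a methyl group. C11 also carries one hydrogen and is bonded to C1 and to C9, which bears the second methyl group. C4 carries the carbonyl oxygen and is bonded to O2, and O2 links it to C11.

The step as drawn is `C[C:6]1=[C:9](C)[C@@H:11]2[CH:1]=[C:5](C(F)(F)F)[C@H:10]1[C:4](=O)[O:2]2>>O=[C:4]=[O:2].C[c:6]1[cH:10][c:5](C(F)(F)F)[cH:1][cH:11][c:9]1C`. Two bonds break, C10-C4 and C11-O2, and none forms.

As drawn, from left to right, this step is a retro-Diels-Alder loss of carbon dioxide from the bicyclic adduct of a 2-pyrone and an alkyne.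

The forecaster reasoned that the new benzene ring and the release of carbon dioxide would drive the fragmentation, and that this drive should keep the barrier down. The transition state was expected to resemble the reactant and to lie early. The forecaster reasoned that C11-O2 would be the weaker bond and would run ahead. Positive charge at C11 should find help from the methyl group on C9 and the conjugated path through C9 and C6. C10-C4 should lag, the forecaster argued, because stretching it would leave positive character at C10 beside the carbon with the trifluoromethyl group, but that premise is probably mistaken, since in a decarboxylation the electrons of that bond normally stay with C10. Both bonds should still lengthen in the same region, so the forecaster expected a single stage with no discrete intermediate.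

Now to the calculation, and to its terms. Along this path, energies are given in electronic energy at B3LYP-D3(BJ)/def2-SVP in the gas phase, unless something else is named, and a barrier is counted from the minimum at the reactant end of the path. By bond order is meant the Wiberg bond order in the IAO basis.

Where do C10-C4 and C11-O2 stand on the climb? At 25% of the stretch of the path in which the bonds change the electronic energy at B3LYP-D3(BJ)/def2-SVP in the gas phase is 14.4 kcal/mol above the minimum at the reactant end of the path, with C10-C4 at 1.65 Å (bond order 0.77), C11-O2 at 1.84 Å (0.59).

And where does the transition state lie? The transition state lies at 37% of the stretch of the path in which the bonds change. On its position, the blind forecast that the transition state would be early does not hold: judged by how far the bond changes have come at the transition state, 40% on average (under 40% early, over 60% late), the transition state is central; the per cent of the stretch says where it lies on the way, which is another measure.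

How high is it? The calculation gives a 21.3 kcal/mol barrier in electronic energy above the minimum at the reactant end of the path at ωB97M-V/def2-TZVP//B3LYP-D3(BJ)/def2-SVP in the gas phase. Beside it stands a 16.3 kcal/mol barrier in electronic energy above the minimum at the reactant end of the path at B3LYP-D3(BJ)/def2-SVP in the gas phase. The blind forecast of 27.0 kcal/mol for the barrier in electronic energy above the minimum at the reactant end of the path at B3LYP-D3(BJ)/def2-SVP in the gas phase was 10.7 kcal/mol too high.

Which bond goes first, C10-C4 or C11-O2? The blind forecast that C11-O2 would change before C10-C4 along the path holds: along the path C10-C4 lags behind C11-O2. C11-O2 is half changed at 36% of the stretch of the path in which the bonds change, and C10-C4 is half changed at 52% of that stretch.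

How many stages does the path have? The blind forecast that the path would run in one stage holds: the path has a single stage.

And past the transition state, what of C10-C4 and C11-O2? At 49% of the stretch of the path in which the bonds change the electronic energy at B3LYP-D3(BJ)/def2-SVP in the gas phase is 14.1 kcal/mol above the minimum at the reactant end of the path, with C10-C4 at 1.85 Å (bond order 0.50), C11-O2 at 2.05 Å (0.27). The point at 49% of that stretch is not the path's end: its energy stands 64.5 kcal/mol above the minimum at the product end of the path. For the whole step the calculation finds a reaction energy of -50.4 kcal/mol in electronic energy between the minima at the two ends of the path at B3LYP-D3(BJ)/def2-SVP in the gas phase.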